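The step is drawn as `N#Cc1cccc([C@@H:3]2[CH2:7][C:2](=O)[CH2:9]2)c1>>N#Cc1cccc([CH:3]=[CH2:9])c1.O=[C:2]=[CH2:7]`. As drawn, from left to right, this step is a [2+2] cycloreversion of a cyclobutanone to a ketene and an alkene. C2 is the carbonyl carbon of a four-membered ring and is joined to the oxygen by a double bond. Its two ring neighbours, C7 and C9, are methylene carbons with no further group. C3 is bonded to both of them and carries one hydrogen and an aryl group, a benzene ring with a cyano group meta to the point of attachment. Two bonds of the ring break, on opposite sides of it: C7-C3 and C9-C2. C7-C2 rises to a double bond, and C3-C9 rises to a double bond. In the ketene, C2 stands between the oxygen and C7, which is the methylene end. In the alkene, C9 is the methylene end and C3 the carbon on the aryl side. The level is B3LYP-D3(BJ)/def2-SVP throughout, and the kind of energy is electronic; the geometries are those optimised in the gas phase, and a solvent model enters by single-point energies on them; the zero of every barrier is the reactant at its lowest located minimum. This step's barrier stands at 39.4 kcal/mol in a conductor-like polarizable continuum model of acetonitrile and at 40.4 kcal/mol in the SMD (solvation model based on density) continuum model of acetonitrile, and the shift is +1.0 kcal/mol. Taking the 53 counted steps of the class together, the shift of the barrier has +1.1 kcal/mol as its median and +0.8 kcal/mol to +1.4 kcal/mol as the span of eight in ten; this step is one of the counted; it lies within that span. Should a further step of the class come up, the class's rule gives that step's barrier in the SMD model of acetonitrile as the one in the conductor-like model of acetonitrile plus 1.1 kcal/mol, in most cases within 0.3 kcal/mol (so far does the span reach from its median); such a margin leaves each model's own error aside. For the step at hand, 39.4 kcal/mol plus 1.1 kcal/mol gives 40.5 kcal/mol; in the SMD model of acetonitrile the calculation finds 40.4 kcal/mol; the gap, 0.1 kcal/mol, lies inside the margin; the barrier in the conductor-like model of acetonitrile, left as it is, lies 1.0 kcal/mol from the value computed in the SMD model of acetonitrile.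

How often such an estimate holds was counted on some computed cases of the class; for further cases it may hold less often.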